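`c1coc([C:9](=[O:8])[SiH3:3])n1>>c1coc([C:9][O:8][SiH3:3])n1`

`c1cncc([C:9](=[O:8])[SiH3:3])c1>>c1cncc([C:9][O:8][SiH3:3])c1`

The pair shown is made of two reactions of a single class: from left to right as drawn, a 1,2-shift of silicon from carbon to oxygen in an acylsilane each time.

The single change between the two reactions is the ring on C9: an oxazol-2-yl group in the oxazol-2-yl member, a 3-pyridyl group in the 3-pyridyl member. Each left-hand side is an acylsilane, with C9 bearing that ring, a double bond to O8 and the silyl group through Si3. Each right-hand side is a molecule in which the silyl group stands on O8 and C9 has two neighbours, O8 and the ring. In both members the Si3-O8 bond is new, the Si3-C9 bond is lost, and C9-O8 drops to a single bond. The changed group sits directly on C9, an atom whose bonds change, on both sides of each reaction. Its point of attachment is a ring carbon flanked by ring nitrogen and ring oxygen in the five-membered oxazol-2-yl ring; in the six-membered 3-pyridyl ring, one ring carbon separates that point from the ring nitrogen.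

The four reaction energies are computed at B3LYP-D3(BJ)/def2-SVP for the gas phase; two reaction energies within 1.0 kcal/mol of each other are too close to call; otherwise the more negative one is named as the lower; right-hand side less left-hand side, taken between the reactant and the product, each at its lowest located minimum: that is either member's reaction energy; structures are not part of the comparison: reactants and products are those of B3LYP-D3(BJ)/def2-SVP, and so are the harmonic frequencies; in the zero-point-corrected energy each molecule's electronic energy is raised by the zero-point energy of its harmonic vibrations.

In electronic energy, 34.6 kcal/mol is computed as the reaction energy of the oxazol-2-yl member, 33.1 kcal/mol as that of the 3-pyridyl member: the 3-pyridyl member is lower in reaction energy by 1.5 kcal/mol.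

The reaction energies in the zero-point-corrected energy are 34.2 kcal/mol (the oxazol-2-yl member) and 32.8 kcal/mol (the 3-pyridyl member); the 3-pyridyl member's reaction energy is the lower of the two, by 1.4 kcal/mol.

On paper, the 3-pyridyl member's reaction forwards and the oxazol-2-yl member's backwards add up to an exchange, whose energy is the 3-pyridyl member's reaction energy less the oxazol-2-yl member's.

From electronic energy to the zero-point-corrected energy, -0.4 kcal/mol is the shift of the oxazol-2-yl member's reaction energy and -0.3 kcal/mol that of the 3-pyridyl member's; that takes the difference from -1.5 kcal/mol to -1.4 kcal/mol: a change of 0.1 kcal/mol.

In this class, where 98 pairs of 80 reactions are counted, the median shift of a reaction energy is 0.7 kcal/mol in size, the median change of a difference 0.1 kcal/mol; eight in ten differences change by 0.2 kcal/mol or less; a lower member can be named in electronic energy in 47 pairs: in the zero-point-corrected energy the same member is lower in 44, the other in none, and the call is too close in 3; this pair was itself counted.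

For a pair of the class that was not counted, take the difference in the zero-point-corrected energy to be its value in electronic energy: within 0.2 kcal/mol of that value eight times out of ten; in 44 of the 47 ranked pairs the lower member stays the same; one reaction energy alone shifts by 0.7 kcal/mol in the median, at least double the 0.1 kcal/mol of a difference; the 0.2 kcal/mol reflects how the differences scatter, not how accurate the harmonic treatment is.

For this pair the rule is off by 0.1 kcal/mol, a miss within the 0.2 kcal/mol that covers eight pairs in ten; the ranking is the same both times: the 3-pyridyl member lies lower in electronic energy and in the zero-point-corrected energy.

How often such an estimate holds was counted on some computed cases of the class; for further cases it may hold less often.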